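Which groups can you read off on or next to the reacting atoms in `C[C:2](=[C:4](O)O)[CH:9](N)[CH2:8][CH3:7]>>C/[C:2]([CH:4](O)O)=[CH:9]\N.[CH2:7]=[CH2:8]`? Two hydroxyl groups sit on C4, a methyl group on C2, and an amino group on C9. A class here gathers steps in which the same bonds change; in this step a carbon-hydrogen bond forms, a carbon-carbon bond breaks, a carbon-hydrogen bond breaks, two carbon-carbon single bonds become double bonds and a carbon-carbon double bond becomes a single bond; its fellow members are steps that start from one molecule, from two public data sets, recomputed here. The sorting looks at the changing bonds and at which of them share an atom, at nothing beyond in the molecule; the members hold up to 10 non-hydrogen atoms.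

What is the reactant, then? You are looking at an open chain with one carbon-carbon double bond, C4-C2, joining the carbon with the two hydroxyl groups to the carbon with the methyl group. C2 is also bonded to C9, and C9 carries, beside its amino group, one hydrogen and an ethyl group: C8 is the methylene carbon of that ethyl group, C7 its methyl carbon, and H7 one of the three hydrogens on C7. Which bonds change? C7-H7 breaks and C4-H7 forms. C9-C8 breaks. C8-C7 rises to a double bond, C9-C2 rises to a double bond, and C4-C2 drops to a single bond. At the saddle point C4, C2, C9, C8, C7 and H7 form a ring of six atoms. What do you get? Two molecules: ethene, built from C7 and C8, and an open chain whose new double bond is C9-C2, with the former H7 now on C4 beside the two hydroxyl groups.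

B3LYP-D3(BJ)/def2-SVP, gas phase, for energies, geometries and harmonic frequencies alike; in this class one molecule passes through the saddle point, and both barriers count from the minimum at the reactant end of the path. Zero-point energy is what a molecule's vibrations keep at absolute zero; a barrier takes in its change from starting point to saddle point. This step's barrier: 59.9 kcal/mol in electronic energy, 54.8 kcal/mol with zero-point energy; the correction is -5.1 kcal/mol. Counted over 41 of the class's steps, the correction has a median of -4.3 kcal/mol; the middle four fifths reach from -5.2 kcal/mol to -3.6 kcal/mol; the step told here lies inside that range. For a further step of the class: its electronic barrier less 4.3 kcal/mol, margin 0.9 kcal/mol: enough in at least four of five counted steps. On this step the rule predicts 55.6 kcal/mol, the calculation finds 54.8 kcal/mol, 0.8 kcal/mol away, inside the margin. With the geometries unchanged, a better level, ωB97M-V/def2-TZVP, gives this step an electronic barrier of 67.1 kcal/mol.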